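Which bonds change in this step, and what can I say about its barrier?

Begin with the groups at the reacting atoms in the drawing, `CC(=O)[C:8]#[N+:1][N-:4]C.CCC[C:9]#[N:2]>>CCC[c:9]1[n:4](C)[n:1][c:8](C(C)=O)[n:2]1`: an acetyl group sits on C8, a methyl group on N4, and a propyl chain on C9. As drawn, from left to right, this step is a 1,3-dipolar cycloaddition of a nitrile imine to a cyano group. In `C[N-:4][N+:1]#[C:8]C(C)=O` the three atoms C8, N1 and N4 form a chain: C8 is triple-bonded to N1, N1 carries the formal plus charge, and N4 carries the formal minus charge. In `CCC[C:9]#[N:2]` the reacting unit is the triple bond between C9 and N2, and N2 has no substituent. Two bonds form: C8-N2 joins the carbon end of the chain to the nitrogen of the cyano group, and N4-C9 joins the nitrogen end of the chain to the cyano carbon. C8-N1 and N2-C9, both triple bonds on the left, stand as ring bonds in `CCC[c:9]1[n:2][c:8](C(C)=O)[n:1][n:4]1C`. That product is a five-membered ring of C9, N4, N1, C8 and N2, in which no atom carries a formal charge. N4 is bonded there to N1, its methyl group and C9.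

A barrier is counted from the separated molecules; every structure stays as optimised in the gas phase; a solvent model changes the energy alone; one level serves throughout, B3LYP-D3(BJ)/def2-SVP, and the energies are electronic. This step's barrier is 2.6 kcal/mol in the gas phase and 7.0 kcal/mol in a conductor-like polarizable continuum model of acetonitrile; that makes a shift of +4.4 kcal/mol. Taking the 48 counted steps of the class together, the barrier shifts by a median of +3.7 kcal/mol, in eight of ten steps by +2.2 kcal/mol to +4.7 kcal/mol; this step belongs to those counted and lies within that span. For a further step that belongs to this class, add 3.7 kcal/mol to its barrier in the gas phase to estimate the one in the conductor-like model of acetonitrile; that estimate has a margin of 1.5 kcal/mol, the span's greatest distance from the median; the margin takes up the spread of the shift: how near a continuum model comes to a real solvent is another matter. Carried out on this step, the rule gives 2.6 kcal/mol plus 3.7 kcal/mol, that is 6.3 kcal/mol; computed in the conductor-like model of acetonitrile, the barrier is 7.0 kcal/mol, a distance of 0.7 kcal/mol, inside the margin; without the 3.7 kcal/mol of the rule the gap is 4.4 kcal/mol.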